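The question is how high the barrier of the step `CO[C:9](=[CH2:2])[O:1][CH2:5][C:6](c1ccc(Cl)cc1)=[CH2:8]>>CO[C:9]([CH2:2][CH2:8][C:6](c1ccc(Cl)cc1)=[CH2:5])=[O:1]` lies, how long the two changing bonds are at its transition state, and how far along the path that transition state stands.

The forecaster reasoned that the methoxy group on C9 should donate strongly into C2 and should stabilise positive character at C9 as the oxygen-carbon bond loosens. As drawn, from left to right, this step is a Claisen-type [3,3]-sigmatropic rearrangement of an allyl vinyl or allyl aryl ether, sulfide or amine.

The drawing gives the atoms. O1 links C9 to C5, and C5 is joined to C6. C9 also carries the methoxy group and the methylene end C2, while C6 carries the chlorophenyl ring and the methylene end C8. C2-C8 forms and O1-C5 breaks. C9-O1 rises to a double bond and C5-C6 rises to a double bond, while C2-C9 drops to a single bond and C6-C8 drops to a single bond. The reacting atoms form a ring of six atoms, and the shape of this ring at the transition state is a boat.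

The methoxy donation would lower the barrier against a bare allyl vinyl ether and would push the transition state toward a looser, more dissociative geometry. The forecaster judged that the aryl group on C6 should neither help nor hurt much, since it stays conjugated with the allyl double bond on both sides. The boat was thought to cost extra over a chair through eclipsing and poorer overlap of the two termini. The forecaster reasoned from these effects to a figure for the barrier, and it expected the breaking O1-C5 to be long and the forming C2-C8 to be longer still. The forecaster reasoned that a strong new carbonyl and a clearly downhill step should place the transition state early, with both partial bonds still long.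

Now the calculation. The path has a single stage, and its saddle point carries a single imaginary frequency of 500i cm-1.

The breaking bond runs from O1-C5 at 1.42 Å at the reactant end of the path to O1-C5 at 1.83 Å at the transition state. The forecast of 2.05 Å for O1-C5 was 0.22 Å too long.

The forming bond has C2-C8 at 1.54 Å at the product end of the path, against C2-C8 at 2.48 Å at the transition state. The forecast of 2.35 Å for C2-C8 was 0.13 Å too short, which counts as a hit.

How far have the bonds come? The bond orders are of Wiberg's kind, in the IAO basis and the charges are IAO charges, at B3LYP-D3(BJ)/def2-SVP. The two bonds that form and break carry a bond order of 0.26 for C2-C8 at the transition state and a bond order of 0.50 for O1-C5. Two of the other ring bonds carry a bond order of 1.31 for C9-O1 and a bond order of 1.28 for C5-C6. The remaining two carry a bond order of 1.48 for C2-C9 and a bond order of 1.54 for C6-C8. C2-C8 has covered 27% of the way to its product bond order, and O1-C5 has covered 47% of the way to its product bond order. O1-C5 is further along than C2-C8 at the transition state. Of the stretching of the two forming and breaking bonds in the imaginary mode, O1-C5 makes up 70%. On average the two forming and breaking bonds stand at 37% of their change in bond order at the transition state. The blind forecast that the transition state would be early holds: this is an early transition state.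

The energies remain. Unless the sentence names something else, read every energy as electronic energy at ωB97M-V/def2-TZVP on geometries from B3LYP-D3(BJ)/def2-SVP in the gas phase and every barrier as measured from the minimum at the reactant end of the path. Over the whole step the calculation gives a reaction energy of -37.0 kcal/mol at ωB97M-V/def2-TZVP//B3LYP-D3(BJ)/def2-SVP in the gas phase, in electronic energy, between the minima at the two ends of the path. For the climb to the saddle point, on the geometries optimised at B3LYP-D3(BJ)/def2-SVP, the saddle point's and those of the minima on both sides, the barrier in electronic energy above the minimum at the reactant end of the path in the gas phase comes to 20.6 kcal/mol at B3LYP-D3(BJ)/def2-SVP, 26.5 kcal/mol at M06-2X/6-311+G(d,p), 27.1 kcal/mol at M06-2X/def2-TZVP, 26.9 kcal/mol at ωB97X-D/def2-SVP and 25.9 kcal/mol at ωB97M-V/def2-TZVP. The blind forecast of 29.0 kcal/mol for the barrier in electronic energy above the minimum at the reactant end of the path at ωB97M-V/def2-TZVP//B3LYP-D3(BJ)/def2-SVP in the gas phase was 3.1 kcal/mol too high.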